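The question: along what path, and over what barrier, does the step `C[C:6](=[O:4])[C@@H:3](C(F)(F)F)[SiH3:1]>>C/[C:6]([O:4][SiH3:1])=[CH:3]\C(F)(F)F` run?

C3 carries the silyl group, the trifluoromethyl group and one hydrogen, and it is bonded to the carbonyl carbon C6. C6 carries the methyl group and the carbonyl oxygen O4. Si1 stands on C3 in the reactant and on O4 in the product. Si1-O4 forms and Si1-C3 breaks, while C6-O4 drops to a single bond and C3-C6 rises to a double bond. The step drawn here, read from left to right, is a 1,3-shift of a silyl group from carbon to oxygen.

From the structures one would expect silicon to expand its coordination readily. The forecaster reasoned that O4 would begin to bind Si1 while Si1-C3 had loosened little. Silicon should accept the oxygen first and should release the carbon only then, so the forecaster expected Si1-O4 to lead Si1-C3. The forecaster pictured a single concerted motion with one transition state and no intermediate. C3 should acquire carbanion-like character during the loss of Si1-C3. The forecaster expected the trifluoromethyl group and the carbonyl group to stabilize that charge, and it reasoned that the barrier would be lowered. The strong silicon-oxygen bond should make the step downhill and should pull the transition state somewhat toward the reactant side. The forecaster thought that the geometry of the shift would keep it central, with oxygen-silicon bonding in the lead.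

Now the path. What follows is electronic energy at B3LYP-D3(BJ)/def2-SVP in the gas phase wherever nothing else is named, with each barrier counted from the minimum at the reactant end of the path. Bond orders are Wiberg bond orders in the IAO basis and charges are IAO charges. The two bonds to watch are Si1-O4 and Si1-C3, and in the calculation at 24% of the stretch of the path in which the bonds change the electronic energy at B3LYP-D3(BJ)/def2-SVP in the gas phase is 14.7 kcal/mol above the minimum at the reactant end of the path, with Si1-O4 at 2.24 Å (bond order 0.16), Si1-C3 at 2.05 Å (0.75).

Where does the transition state lie? The transition state lies at 58% of the stretch of the path in which the bonds change. The blind forecast that the transition state would be central holds: the two forming and breaking bonds have made 55% of their change in bond order at the transition state, on average: by that measure (under 40% early, over 60% late) it is central; where it lies on the way, in per cent of the stretch, is another measure.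

The calculation gives the transition state a barrier of 24.3 kcal/mol in electronic energy above the minimum at the reactant end of the path at ωB97M-V/def2-TZVP//B3LYP-D3(BJ)/def2-SVP in the gas phase. Beside it stands a barrier of 27.8 kcal/mol in electronic energy above the minimum at the reactant end of the path at B3LYP-D3(BJ)/def2-SVP in the gas phase. The blind forecast of 27.0 kcal/mol for the barrier in electronic energy above the minimum at the reactant end of the path at B3LYP-D3(BJ)/def2-SVP in the gas phase was 0.8 kcal/mol too low, which counts as a hit.

As to the shape of the profile, the blind forecast that the path would run in one stage holds: the path has a single stage.

And the sequence of Si1-O4 and Si1-C3? The forecast that Si1-O4 would change before Si1-C3 along the path stays open: the calculation does not settle it. Si1-O4 is half changed at 54% of the stretch of the path in which the bonds change, and Si1-C3 is half changed at 56% of that stretch.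

Then, for the same two bonds Si1-O4 and Si1-C3, at 74% of the stretch of the path in which the bonds change the electronic energy at B3LYP-D3(BJ)/def2-SVP in the gas phase is 22.4 kcal/mol above the minimum at the reactant end of the path, with Si1-O4 at 1.82 Å (bond order 0.62), Si1-C3 at 2.42 Å (0.16).

At 74% of that stretch the path is not yet at its end: the energy there lies 29.9 kcal/mol above the minimum at the product end of the path. The calculation gives a reaction energy of -7.5 kcal/mol in electronic energy between the minima at the two ends of the path at B3LYP-D3(BJ)/def2-SVP in the gas phase.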